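`C/[N:3]=[C:7](\C)[O:9][c:8]1ccc(C(=O)C(F)(F)F)cc1`

C8-N3 forms. C8-O9 breaks. You can read both off the reaction as drawn: `C/[N:3]=[C:7](\C)[O:9][c:8]1ccc(C(=O)C(F)(F)F)cc1>>C[N:3]([C:7](C)=[O:9])[c:8]1ccc(C(=O)C(F)(F)F)cc1`. As drawn, from left to right, this step is a Chapman rearrangement.

What is the reactant? It is an aryl imidate. N3 carries a methyl group and is drawn with a double bond to C7; C7 carries a second methyl group and a single bond to O9; O9 is joined to C8, a carbon of a six-membered benzene ring. What else stands on that ring? Para to C8 you find a trifluoroacetyl group, a ketone carbonyl whose carbon bears a trifluoromethyl group.

And the product? It is an amide. Look at C8: it passes from O9 to N3. What becomes of the link between N3, C7 and O9? C7-N3 drops to a single bond and O9-C7 rises to a double bond. What do you count at N3 in the product? Three carbons: its methyl group, C7 and C8. And at C7? Its methyl group, the carbonyl oxygen O9 and N3. O9 has two neighbours in the reactant and one in the product, C7.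

All barriers rest on electronic energies from B3LYP-D3(BJ)/def2-SVP; as its zero a barrier has the reactant at its lowest located minimum; the structures are the gas-phase ones throughout, and a solvent model is laid on them in single-point calculations. This step has a barrier of 34.4 kcal/mol in the gas phase and one of 28.4 kcal/mol in a conductor-like polarizable continuum model of acetonitrile: the change of medium shifts the barrier by -6.0 kcal/mol. Taking the 151 counted steps of the class together, this change of medium moves the barrier by -2.1 kcal/mol in the median; -3.5 kcal/mol to -1.1 kcal/mol covers eight of ten steps; this step, itself counted, lies below that span. Turning to a further step of this class, take 2.1 kcal/mol off the value in the gas phase, and the result estimates that step's barrier in the conductor-like model of acetonitrile, in most cases within 1.4 kcal/mol, the farthest that the span runs from its median; the margin takes up the spread of the shift: how near a continuum model comes to a real solvent is another matter; with 1.4 kcal/mol of margin on 2.1 kcal/mol, eight cases of ten share the sign of the shift, while its size runs from -3.5 kcal/mol to -1.1 kcal/mol. On the present step 34.4 kcal/mol less 2.1 kcal/mol comes out at 32.3 kcal/mol; the barrier computed in the conductor-like model of acetonitrile is 28.4 kcal/mol; the gap, 3.9 kcal/mol, lies outside the margin; with nothing taken off the gap would be 6.0 kcal/mol.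

How often such an estimate holds was counted on some computed cases of the class; for further cases it may hold less often.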